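The reaction is `C[N:1]([C-:6]=[NH2+])[CH2:7]C.C#[CH:3]>>C/[N:1]=[CH:6]\N.C#[C:3][CH2:7]C`. What are the barrier and the reaction energy of this step, given the convention that follows?

The RGD1 data set gives the saddle point and the energies: electronic energies at B3LYP-D3/TZVP in the gas phase, each side as the set optimised it, each molecule on its own. Ours, on the set's geometries, are the bond orders (Wiberg, IAO basis) and the IAO charges, at B3LYP-D3(BJ)/def2-SVP. The set assigned the saddle point to this reaction with a trained classifier, and it reports no path followed from it at a DFT level.

Which bonds change? In the reactants H3 is bonded to the alkyne carbon C3, and the methylene carbon C7 of the ethyl group is bonded to N1. In the products the former H3 is bonded to C6 and C7 to C3. So C6-H3 and C7-C3 form, while C3-H3 and C7-N1 break.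

What kind of transition state is this? N1 and C6 are bonded on both sides, and with C7, C3 and H3 they make up the ring of five reacting atoms at the saddle point.

What would one expect from the structures alone? The forecaster reasoned that C6 is a strong base and that the alkyne hydrogen is acidic for a hydrocarbon, so the stretch of C3-H3 should be noticeable. The forecaster judged the shift of the ethyl carbon to be the costly part, since the ring should force a bent arrangement at C7. It reasoned that C7-C3 would therefore be long at the saddle point. The forecaster expected a high barrier, and it thought that the gain in energy on the product side would help only modestly.

How does the hydrogen stand at the saddle point? The optimised structure has C3-H3 measuring 1.93 Å at the transition state and C6-H3 measuring 1.11 Å. On the breaking bond, the forecast of 1.40 Å for C3-H3 is 0.53 Å shorter than the calculated value.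

And the ethyl carbon? The same structure shows C7-C3 measuring 2.40 Å and C7-N1 measuring 2.18 Å. The forecast of 2.20 Å for C7-C3 is 0.20 Å shorter than the calculated value.

How do the two halves compare? C3-H3 is further along than C7-C3 at the transition state, and at the transition state, C6-H3 is further along than C7-N1.

How high is the saddle point? The calculation gives a barrier above the separate reactants that comes to 61.4 kcal/mol. For this energy, the blind forecast of 38.0 kcal/mol for the barrier lies 23.4 kcal/mol under the calculated value.

What of the product side? The step has a reaction energy that comes to -31.8 kcal/mol. The way back meets a reverse barrier above the separate products that comes to 93.2 kcal/mol.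

The answer: a barrier of 61.4 kcal/mol above the separate reactants at B3LYP-D3/TZVP; a reaction energy of -31.8 kcal/mol at B3LYP-D3/TZVP. A second calculation, at the more reliable ωB97M-V/def2-TZVP//B3LYP-D3(BJ)/def2-SVP and with each molecule at its lowest located minimum, gives this step a forward barrier of 69.1 kcal/mol.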